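The first thought on seeing `N#Cc1cccc([C:9]#[N+:3][O-:7])c1.CC(=O)[C:8]#[CH:2]>>CC(=O)[c:8]1[c:9](-c2cccc(C#N)c2)[n:3][o:7][cH:2]1` is of a ring closing. C9 must bond to C8 and O7 to C2. As drawn, from left to right, this step is a 1,3-dipolar cycloaddition of a nitrile oxide to an alkyne. Partner A is `N#Cc1cccc([C:9]#[N+:3][O-:7])c1`, which bears N3, O7 and C9, and partner B is `[CH:2]#[C:8]C(C)=O`, which bears C2 and C8. In partner A, C9 is joined to N3 by a triple bond and N3 to O7 by a single bond, with the formal positive charge on N3 and the formal negative charge on O7. In partner B, a triple bond joins C8, which carries the acetyl group, to the terminal carbon C2. In the product the five-membered ring runs through C8, C9, N3, O7 and C2, with the acetyl group on C8 and the cyanophenyl ring on C9.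

The forecaster reasoned that a step in which only pi bonds are lost should be strongly exothermic, and it concluded that the transition state should lie early on the path. The forecaster thought the cyano group and the acetyl group would leave both partners poor in electrons. It reasoned that two such partners should interact less strongly than a matched pair. The forecaster judged that joining the more nucleophilic O7 to the more electrophilic C2 should partly offset the cost of bringing C9 onto the substituted carbon C8. The forecaster concluded that the barrier should reflect the balance of these two effects. The forecaster reasoned that carbon-carbon bond formation should run ahead of carbon-oxygen bond formation because the oxygen end should bear the developing charge. It expected C9-C8 to be the shorter of the two contacts at the transition state and O7-C2 somewhat longer.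

The optimised structures allow each of these items to be examined in turn. The calculation locates a saddle point with a single imaginary frequency of 422i cm-1, and the path runs in one stage. At the transition state the reacting atoms form a ring of five atoms. Within the motion along the imaginary mode, C9-C8 makes up 59% of the stretching of the two forming bonds in the imaginary mode, and O7-C2 makes up 41% of the stretching of the two forming bonds in the imaginary mode.

The carbon-carbon contact comes next: the optimised structure has C9-C8 measuring 2.30 Å at the transition state, and the forecast of 2.28 Å for C9-C8 was 0.02 Å too short, which counts as a hit. On the oxygen side, the same structure has O7-C2 measuring 2.16 Å. The forecast of 2.42 Å for O7-C2 was 0.26 Å too long. For scale, the two new bonds end with C9-C8 measuring 1.46 Å at the product end of the path and O7-C2 measuring 1.33 Å.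

Lengths give one view of the saddle point, and bond orders give another. The charges are IAO charges and the bond orders are of Wiberg's kind, in the IAO basis, at B3LYP-D3(BJ)/def2-SVP. How far have the two new bonds come? The bond order of C9-C8 at the transition state, 0.23, and that of O7-C2, 0.26, are about the same. C9-C8 has covered 19% of the way to its product bond order at the transition state, and O7-C2 has covered 21% of the way to its product bond order. The two forming bonds have made 20% of their change in bond order on average, and the structure carries a synchronicity of 0.96 at the transition state. O7-C2 and C9-C8 are about equally far along at the transition state. Among the bonds of the reactants, the same structure has an N3-O7 bond order of 1.41 at the transition state, a C9-N3 bond order of 2.11 and a C8-C2 bond order of 2.54. The blind forecast that the transition state would be early holds: the transition state is early.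

The energies come next, and energies are given in electronic energy at ωB97M-V/def2-TZVP//B3LYP-D3(BJ)/def2-SVP in the gas phase and a barrier is counted from the separated molecules, unless something else is named. From end to end the step carries a reaction energy of -86.4 kcal/mol between the separate, relaxed molecules of the two sides, in electronic energy at ωB97M-V/def2-TZVP//B3LYP-D3(BJ)/def2-SVP in the gas phase. On the frontier orbitals of the separated partners, the gap from the HOMO of partner A to the LUMO of partner B at B3LYP-D3(BJ)/def2-SVP, 5.2 eV, and the gap from the HOMO of partner B to the LUMO of partner A at B3LYP-D3(BJ)/def2-SVP, 5.1 eV, are about the same. Reaching the transition state costs each partner energy of distortion, and the electronic distortion energy of partner B at B3LYP-D3(BJ)/def2-SVP in the gas phase, 6.0 kcal/mol, is smaller than that of partner A, 17.3 kcal/mol. With the interaction between the partners included, the 17.3 kcal/mol of electronic energy to distort partner A, the 6.0 kcal/mol of electronic energy to distort partner B and the electronic interaction energy of -17.3 kcal/mol between them add up to the barrier of 6.0 kcal/mol in electronic energy above the separated molecules at B3LYP-D3(BJ)/def2-SVP in the gas phase. For the barrier itself, the calculation gives a 9.7 kcal/mol barrier above the separated molecules, in electronic energy at ωB97M-V/def2-TZVP//B3LYP-D3(BJ)/def2-SVP in the gas phase. The blind forecast of 14.0 kcal/mol for the barrier in electronic energy above the separated molecules at ωB97M-V/def2-TZVP//B3LYP-D3(BJ)/def2-SVP in the gas phase was 4.3 kcal/mol too high.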